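The forecaster thought of the boron and the carbonyl oxygen before anything else on seeing the two structures. The step as drawn is `CO[B:4](OC)[CH2:9][C:8]#[CH:6].FC(F)[CH:3]=[O:1]>>CO[B:4](OC)[O:1][C@H:3](C(F)F)[CH:6]=[C:8]=[CH2:9]`. The step drawn here, read from left to right, is a propargylboration of an aldehyde, in which the far end of the triple bond takes the carbonyl carbon over a ring of six. Partner A is `[CH:6]#[C:8][CH2:9][B:4](OC)OC`, which bears B4, C6, C8 and C9, and partner B is `[O:1]=[CH:3]C(F)F`, which bears O1 and C3.

Reading the drawing, B4 carries two methoxy groups and is bonded to C9, C9 is bonded to C8, and C8 and C6 share a triple bond. In partner B, C3 carries the difluoromethyl group and shares a double bond with O1. On the right of the arrow, C6-C3 is a new bond, B4-O1 is a new bond, and C9-B4 is lost. O1-C3 drops to a single bond, C8-C9 rises to a double bond, and C6-C8, a triple bond on the left, is drawn double on the right. The two methoxy groups stay on boron, and C6, C8 and C9 end up in a row joined by double bonds.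

The forecaster reasoned that B4 would act as a Lewis acid toward O1 and that C6 would attack C3. It reasoned that the two methoxy groups would feed lone-pair density into the empty boron orbital. It thought that this would temper the Lewis acidity of boron and hold the barrier up. The forecaster argued that the difluoromethyl group would pull electron density away and make C3 a better target. It concluded that carbon-carbon bond formation would be easier than for an ordinary alkyl aldehyde. The forecaster judged that these two opposing effects would fix the height of the barrier above the encounter complex. The forecaster assumed that oxygen binding to boron would run ahead of carbon-carbon bond formation. From this one would expect B4-O1 to be fairly short at the saddle point and C6-C3 to stay long. The forecaster concluded that the saddle point would lie early on the path, since the forming carbon-carbon bond would still be distant from its final length and the reaction should release a great deal of energy.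

The orbitals of the separate partners come first. The calculation places the HOMO of partner A at -6.8 eV at B3LYP-D3(BJ)/def2-SVP and the LUMO of partner B at -1.9 eV at B3LYP-D3(BJ)/def2-SVP. The opposite pairing has the HOMO of partner B at -7.9 eV at B3LYP-D3(BJ)/def2-SVP and the LUMO of partner A at 1.1 eV at B3LYP-D3(BJ)/def2-SVP. The gap from the HOMO of partner B to the LUMO of partner A at B3LYP-D3(BJ)/def2-SVP, 9.0 eV, is larger than the gap from the HOMO of partner A to the LUMO of partner B at B3LYP-D3(BJ)/def2-SVP, 4.9 eV.

Now the height of the step. Energies are given in electronic energy at ωB97M-V/def2-TZVP//B3LYP-D3(BJ)/def2-SVP in the gas phase, unless something else is named, and a barrier is counted from the complex of the two partners. The climb comes out as an 11.7 kcal/mol barrier in electronic energy above the complex of the two partners at ωB97M-V/def2-TZVP//B3LYP-D3(BJ)/def2-SVP in the gas phase. The blind forecast of 10.0 kcal/mol for the barrier in electronic energy above the complex of the two partners at ωB97M-V/def2-TZVP//B3LYP-D3(BJ)/def2-SVP in the gas phase came out 1.7 kcal/mol too low, which counts as a hit. For the whole step, the computed result is a reaction energy of -44.7 kcal/mol in electronic energy between the minima at the two ends of the path at ωB97M-V/def2-TZVP//B3LYP-D3(BJ)/def2-SVP in the gas phase.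

Now the saddle point itself, starting with the carbon-carbon contact. The optimised structure has C6-C3 at 2.35 Å at the transition state. The forecast of 2.25 Å for C6-C3 came out 0.10 Å too short, which counts as a hit. Next on the path comes C6-C3 at 1.51 Å at the product end of the path.

Then the contact between boron and oxygen. Here the geometry shows B4-O1 at 1.65 Å at the transition state. The forecast of 1.62 Å for B4-O1 came out 0.03 Å too short, which counts as a hit. That pair of atoms then reaches B4-O1 at 1.37 Å at the product end of the path. The carbon-boron bond has C9-B4 at 1.60 Å at the reactant end of the path and C9-B4 at 1.71 Å at the transition state.

How far has each bond come at that point? The bond orders are of Wiberg's kind, in the IAO basis and the charges are IAO charges, at B3LYP-D3(BJ)/def2-SVP. Among the three bonds drawn as forming or breaking, the structure carries a C6-C3 bond order of 0.22 at the transition state, a B4-O1 bond order of 0.57 and a C9-B4 bond order of 0.72. The carbon chain and the carbonyl show a C8-C9 bond order of 1.20, a C6-C8 bond order of 2.56 and an O1-C3 bond order of 1.53. As for charge, partner B has given up 0.07 e of charge at the transition state, and partner A has taken up 0.07 e of charge at the transition state.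

Put as progress, C6-C3 has made 21% of its change in bond order at the transition state, and B4-O1 has made 52% of its change in bond order. For the carbon-boron bond, C9-B4 has made 22% of its change in bond order. B4-O1 is further along than C6-C3 at the transition state, and B4-O1 is further along than C9-B4 at the transition state. Along the path B4-O1 changes before C9-B4. The path has a single stage, with a synchronicity of 0.68 at the transition state. On average the three forming and breaking bonds stand at 32% of their change in bond order at the transition state. The blind forecast that the transition state would be early holds: the saddle point is early.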